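`[F:3][C:7][F:8].CCC(=O)[C:9]#[C:2]CC`

I read the drawing. C7 carries two fluorines, F3 and F8, and nothing else. C2 carries an ethyl group. C9 carries the ketone carbonyl. That carbonyl carbon bears an ethyl group of its own. C2 and C9 are joined by a triple bond.

Here is the step: `[F:3][C:7][F:8].CCC(=O)[C:9]#[C:2]CC>>CCC(=O)[C:9]1=[C:2](CC)[C:7]1([F:3])[F:8]`.

As drawn, from left to right, this step is an addition of a singlet carbene to an alkyne (a cyclopropene forms).

I count the bonds. C7-C2 forms. C7-C9 forms. Both new bonds end on C7. C2-C9 is triple on the left and double on the right. The drawn product has a three-membered ring.

What would one expect from these structures? The forecaster reasoned that the carbene at C7 would be electrophilic. It expected the ketone to polarize the triple bond and, mistakenly, to leave C2 comparatively electron rich; in fact the ketone makes C2, the β carbon, the electron-poor end. On that premise, it expected the empty orbital of C7 to be directed at C2. Thus C7-C2 should advance ahead of C7-C9. The forecaster thought the ketone would slow the donation from the triple bond into the carbene and would push the barrier up. The forecaster reasoned that bending the substituents at C2 and C9 would be costly. The forecaster reasoned that the transition state would be early since the reaction should be exothermic. It expected one stage, with a single transition state and no intermediate.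

I note that reading and move on. The calculation's own path comes next.

The setting, unless another is named: electronic energy, B3LYP-D3(BJ)/def2-SVP, the gas phase, with a barrier measured from the complex of the two partners. The bond orders are of Wiberg's kind, in the IAO basis.

Take C7-C2 and C7-C9 on the climb: at 26% of the stretch of the path in which the bonds change, the electronic energy at B3LYP-D3(BJ)/def2-SVP in the gas phase is 6.0 kcal/mol above the complex of the two partners, with C7-C2 at 2.64 Å (bond order 0.16), C7-C9 at 2.28 Å (0.19).

Where does the transition state lie? The transition state is reached at 40% of the stretch of the path in which the bonds change. The blind forecast that the transition state would be early holds: judged by how far the bond changes have come at the transition state, 31% on average (under 40% early, over 60% late), the transition state is early; the per cent of the stretch says where it lies on the way, which is another measure.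

How high is the saddle point? The computed climb comes out as a barrier of 11.1 kcal/mol at ωB97M-V/def2-TZVP//B3LYP-D3(BJ)/def2-SVP in the gas phase, in electronic energy, above the complex of the two partners. The path's own figure is a barrier of 7.1 kcal/mol at B3LYP-D3(BJ)/def2-SVP in the gas phase, in electronic energy, above the complex of the two partners. The blind forecast of 14.0 kcal/mol for the barrier in electronic energy above the complex of the two partners at B3LYP-D3(BJ)/def2-SVP in the gas phase lies 6.9 kcal/mol over the calculated value.

Do the two new bonds change together or one after the other? C7-C2 has made half of its change by 56% of the stretch of the path in which the bonds change; C7-C9 has made half of its change by 48% of that stretch. The sequence: the blind forecast that C7-C2 would change before C7-C9 along the path has the numbers leaning against it: they put C7-C9 ahead, though not by enough on every measure for a firm call.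

As for the shape of the path, the forecast that the path would run in one stage holds: along the path the bonds change in one stage.

Next I check C7-C2 and C7-C9 again: at 99% of the stretch of the path in which the bonds change, the electronic energy at B3LYP-D3(BJ)/def2-SVP in the gas phase is 24.1 kcal/mol below the complex of the two partners, with C7-C2 at 1.67 Å (bond order 0.85), C7-C9 at 1.41 Å (1.05).

The point at 99% of that stretch is not the path's end: its energy stands 26.3 kcal/mol above the minimum at the product end of the path. The calculation gives a reaction energy of -50.4 kcal/mol at B3LYP-D3(BJ)/def2-SVP in the gas phase, in electronic energy, between the minima at the two ends of the path.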